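`CC[C:5]1=[CH:2][CH2:4][S:9](=O)(=O)[C@H:8]1c1ccccc1>>CC/[C:5]([CH:2]=[CH2:4])=[CH:8]\c1ccccc1.O=[S:9]=O`

`O=[S:9]1(=O)[CH2:4][CH:2]=[C:5](c2ncco2)[C@H:8]1c1ccccc1>>O=[S:9]=O.c1ccc(/[CH:8]=[C:5](\c2ncco2)[CH:2]=[CH2:4])cc1`

The two reactions shown share their class: either one, taken from left to right as drawn, is a cheletropic loss of sulfur dioxide from a 3-sulfolene to a diene.

The single change between the two structures is the group on C5: an ethyl group in the ethyl member, an oxazol-2-yl group in the oxazol-2-yl member. The left-hand side of each reaction holds one molecule, built on a five-membered ring of four carbon atoms and one sulfur atom. The ring runs through C5, C2, C4, S9 and C8; S9 bears two oxygen atoms, C8 bears a phenyl group, and the ring double bond is C2-C5. The right-hand side holds two molecules: sulfur dioxide, which is S9 with its two oxygen atoms, and an open-chain diene with the carbon chain C4, C2, C5, C8, a methylene end at C4 and the phenyl group on C8. The bond changes are the same for both members. C4-S9 and C8-S9 break, and S9 has no bond to carbon on the right-hand side. C4-C2 rises to a double bond. C5-C8 rises to a double bond. C2-C5 drops to a single bond. The changed group thus stands on an atom whose bonds change. On the left-hand side its carbon, C5, is a ring carbon of the double bond, with C8 next to it and S9 one atom further off. On the right-hand side C5 is an inner carbon of the diene, bonded to C2 and C8.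

Lower means further towards the negative; at 1.0 kcal/mol or less apart, two reaction energies are too close to call; the reaction energies compared are electronic ones, for the gas phase; structures are not part of the comparison: reactants and products are those optimised at B3LYP-D3(BJ)/def2-SVP for both levels; either member's reaction energy is a difference between the separate, relaxed molecules of the two sides: right-hand side less left-hand side. The ethyl member's reaction energy at B3LYP/def2-SVP amounts to 0.5 kcal/mol, the oxazol-2-yl member's to 1.9 kcal/mol: the ethyl member is lower in reaction energy by 1.4 kcal/mol. At B3LYP-D3(BJ)/def2-SVP the reaction energy of the ethyl member is 9.7 kcal/mol and that of the oxazol-2-yl member 10.3 kcal/mol, 0.6 kcal/mol from each other: no lower member is named. The difference, the oxazol-2-yl member's reaction energy less the ethyl member's, is what a formal exchange would cost or give: the oxazol-2-yl member's reaction forwards together with the ethyl member's backwards. The shifts from B3LYP/def2-SVP to B3LYP-D3(BJ)/def2-SVP are +9.2 kcal/mol (the ethyl member) and +8.4 kcal/mol (the oxazol-2-yl member); the difference between the two changes by 0.8 kcal/mol, from +1.4 kcal/mol to +0.6 kcal/mol. For this class the count runs over 397 pairs, which draw on 293 reactions: by size, reaction energies shift by 7.8 kcal/mol in the median and differences change by 0.3 kcal/mol; eight in ten differences change by no more than 0.9 kcal/mol; of 300 pairs with a lower member at B3LYP/def2-SVP, that member is still the lower at B3LYP-D3(BJ)/def2-SVP in 284, the other one in none, and the call is too close in 16; this pair was itself counted. Looking ahead to the next pair of this class, the difference at B3LYP-D3(BJ)/def2-SVP can be put equal to the one at B3LYP/def2-SVP, a rule that is off by 0.9 kcal/mol or less eight times out of ten; the ranking is kept in 284 of 300 ranked pairs; for a single reaction energy the median shift is 7.8 kcal/mol, two times the difference's 0.3 kcal/mol or more; whether either level is right in itself, these counts do not say. In this pair the difference changes by 0.8 kcal/mol, within the rule's 0.9 kcal/mol; at B3LYP/def2-SVP the lower reaction energy belongs to the ethyl member; at B3LYP-D3(BJ)/def2-SVP the call is too close.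

How often such an estimate holds was counted on some computed cases of the class; for further cases it may hold less often.

With the geometries unchanged, a better level, ωB97M-V/def2-TZVP, gives reaction energies of +18.8 kcal/mol for the ethyl member and +18.5 kcal/mol for the oxazol-2-yl member.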